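The step takes a tetralone and a ruthenium hydride complex, `COc1ccc2c(c1)[C:6](=[O:4])[C@@H](Cc1ccncc1)CC2.[RuH:5]<-1<-2<-3<-4<-5<-6(<-[c]7([cH]1[cH]5[c]4(C)[cH]2[cH]37)C(C)C)[O]CC[NH:3]6C>>COc1ccc2c(c1)[C@@H:6]([OH:4])[C@@H](Cc1ccncc1)CC2.[Ru:5]1<-2<-3<-4<-5<-6([O]CC[N:3]1C)<-[c]1(C(C)C)[cH]2[cH]6[c]5([cH]3[cH]41)C`. In the drawing C6-H5 and O4-H3 form, and Ru5-H5 and N3-H3 break. What happens here is the reduction of a carbonyl group by a ruthenium hydride and the amine bound beside it. At the start Ru5 carries cymene and an amino alkoxide. Ru5 also carries the hydride H5, and N3 of the amino alkoxide carries H3 and a methyl group. Energies and structures rest on OrbMol v2, which is a neural network potential. The two drawn molecules make up one complex at the start and at the end. This is one step of the cycle, from a complex treated as already formed. In the tetralone, the aryl ring carries a methoxy group, and the ring carbon beside C6 carries a pyridylmethyl arm.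

The forecaster had the structures, the type of step, the method and a remark on the start, and no number. The forecaster read H5 on Ru5 and the acidic H3 on N3 as a matched pair, and it reasoned that the ketone could dock with O4 hydrogen-bonded to H3 and C6 within reach of H5, with no contact between ketone and metal. It expected a single concerted but uneven step, with the hydride leading and the proton lagging. It judged that the electron-rich cymene ring and the anionic alkoxide made H5 strongly hydridic and helped the unsaturated metal left behind, which pulled the barrier down. It weighed against this the methoxy-bearing aryl ring, which conjugates with the carbonyl and weakens the electrophilicity of C6, and the crowding from the branched ring carbon and the methyl on N3. It also reasoned that a start already held together by a hydrogen bond had to pay part of that attraction back on the way up. It expected a mildly uphill step, as the lost aryl conjugation and metal-hydride bond were only partly repaid by the new bonds, amido donation and any hydrogen bond from the alcohol. For the saddle point, it pictured the hydride still well away from C6 and only modestly stretched from Ru5.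

OrbMol v2 was fitted to ωB97M-V/def2-TZVPD; a small network taught at this level on similar steps corrected its electronic energies. The electronic energies contain no zero-point energy, while a hydrogen moves in this step. Counting starts at the starting form, in gas-phase electronic energy. The step takes a climb of 14.0 kcal/mol to the saddle point. The start is one located arrangement of the partners, in one conformer, which need not be the lowest. The forecast of 11.0 kcal/mol for the barrier proved 3.0 kcal/mol too low. The second minimum sits 1.6 kcal/mol above the first. The guess for end minus start, 3.0 kcal/mol, turned out 1.4 kcal/mol too high.

Turning to the geometry, C6-H5 is 1.20 Å at the saddle point, and Ru5-H5 is 1.97 Å in the transition structure. The guess of 1.55 Å for C6-H5 at the saddle lay 0.35 Å too long, and for Ru5-H5 at the saddle point the guess was 1.72 Å, 0.25 Å too short. The hydride still bridges metal and carbon at the saddle point, nearer to carbon, while the proton is on the move. On the proton's side, O4-H3 is 1.33 Å in the transition structure, and at the saddle point N3-H3 comes to 1.16 Å. The angle Ru5-H5-C6 measures 153° at the saddle point, and the angle N3-H3-O4 is 172° in the transition structure. O4-C6 is 1.33 Å at the transition state, and at the transition state Ru5-N3 measures 2.10 Å. No bond lengths are given for the start and the end, as too few were checked. A stop on the way, at an ion pair in which only the hydride has moved, is not ruled out by this method, and it would mean a second saddle point.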